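`c1cc2c(cc(o2)C[N:1]2CN(CC2)Cc2ccc(cc2)OCCF)cc1.C(=C)[CH2:2][Br:8]`

The bond to make is N1-C2 and the bond to break is C2-Br8, and the whole job stands on one line: `c1cc2c(cc(o2)C[N:1]2CN(CC2)Cc2ccc(cc2)OCCF)cc1.C(=C)[CH2:2][Br:8]>>C=C[CH2:2][N@+:1]1(Cc2cc3ccccc3o2)CCN(Cc2ccc(OCCF)cc2)C1.[Br-:8]`. The step is a halide displacement at carbon by a tertiary amine. The substrate holds a five-membered ring with two nitrogens, each carrying a ring system through a methylene group. In the product N1 bears four carbons and a formal positive charge, and the bromine has gone off as bromide.

Before I plan around this step I want one number from the calculation, and that is where the trouble begins: one saddle point can carry several honest barriers. How high is it? Which kind of energy do I quote, and from where do I count?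

To begin, gas-phase electronic energy is meant, counted from the separate molecules, except where stated. The origin of the energies and structures is OrbMol v2, which is a neural network potential. On that footing the saddle point sits at a barrier of 20.2 kcal/mol, in electronic energy, above the separate molecules. The path was traced from one starting conformer.

Next comes the kind of energy. The free energy here treats low modes after Grimme: each vibration's entropy lies between that of a harmonic oscillator and that of a free rotor, the softer the vibration the closer to the rotor, while zero-point energy and enthalpy stay harmonic. Free energy (1 atm, 298 K, low modes after Grimme) in place of electronic energy raises the barrier counted from the separated molecules by 14.9 kcal/mol. In those terms the saddle point stands at a barrier of 35.1 kcal/mol, in free energy, above the isolated molecules.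

Then there is the zero. Two partners can be counted as separated molecules, or as the pair bound in one minimum of their own. From the two partners' complex the electronic barrier is 6.7 kcal/mol higher than from the separated molecules. The saddle point then stands at a barrier of 26.9 kcal/mol, in electronic energy, above the partners' complex. In free energy the same zero gives a barrier of 28.5 kcal/mol, in free energy, above the partners' complex. The potential imitates ωB97M-V/def2-TZVPD.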